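`Clc1ccccc1[C@@H:3]1[CH:10]=[CH:11][CH2:1][CH:8]=[CH:9]1`

The ring carbon C3 of `Clc1ccccc1[CH:3]1[CH:10]=[CH:11][CH2:1][CH:8]=[CH:9]1` carries an ortho-chlorophenyl group and the hydrogen H3, and the ring carbon C1 is a methylene carbon with the hydrogen H1 and a second hydrogen. These two carbons are linked around the six-membered ring by two paths, each containing one carbon-carbon double bond: C10-C11 on one path and C8-C9 on the other. The reaction as drawn, with its labels, is `Clc1ccccc1[C@@H:3]1[CH:10]=[CH:11][CH2:1][CH:8]=[CH:9]1>>Clc1ccccc1-[c:3]1[cH:10][cH:11][cH:1][cH:8][cH:9]1.[H][H]`. The step drawn here, read from left to right, is a loss of dihydrogen from a cyclohexa-1,4-diene to an arene. The reactant side holds this one molecule. The product side holds two molecules: `Clc1ccccc1-[c:3]1[cH:10][cH:11][cH:1][cH:8][cH:9]1`, a biaryl with a chlorine on one of its two benzene rings, and `[H][H]`, dihydrogen. The new bond is H3-H1, which forms between the hydrogen from C3 and the hydrogen from C1. H3-C3 breaks, and C1-H1 breaks. C10-C11 and C8-C9, drawn double in the reactant, are arene ring bonds in the product, and so are C3-C10, C3-C9, C11-C1 and C1-C8, drawn single in the reactant. A reaction energy here is the product side's energy less the reactant side's, taken between the separate, relaxed molecules of the two sides; in this class one molecule becomes two; the geometries, the harmonic frequencies and the energies all come from one level, B3LYP-D3(BJ)/def2-SVP in the gas phase; each species counts as an ideal gas at 1 atm, 298.15 K. A correction of -13.9 kcal/mol leads from this step's reaction energy of -3.3 kcal/mol in electronic energy to -17.2 kcal/mol in free energy. By itself the entropy term is -8.1 kcal/mol: each of the two products has translation and rotation of its own, where the one reactant had a single share; zero-point energy and thermal enthalpy make up the other -5.8 kcal/mol of the correction. Over 8,144 computed steps of every class in which one molecule becomes two (up to 24 non-hydrogen atoms), the corrections centre on a median of -15.1 kcal/mol, with four in five between -17.1 kcal/mol and -13.3 kcal/mol; so a step of no known class is estimated by its electronic reaction energy less 15.1 kcal/mol, with 2.0 kcal/mol as the margin. That margin comes from the steps counted, most of which lose a small molecule, and does not hold for every class: many steps that split a molecule take off about 18 kcal/mol. In this one class 117 steps are counted: median correction -13.8 kcal/mol, four fifths of them between -15.3 kcal/mol and -13.3 kcal/mol; the step told here stands inside that range. With the class known, take 13.8 kcal/mol off a further step's electronic reaction energy to get the one in free energy, with a margin of 1.5 kcal/mol (how far that range reaches from its median); what the margin covers is the correction's spread, not the error of a reaction energy. Worked on this step, the rule by the count of molecules gives -18.4 kcal/mol; computed: -17.2 kcal/mol; 1.2 kcal/mol apart, inside the count's margin of 2.0 kcal/mol. With the class's median instead, -3.3 kcal/mol less 13.8 kcal/mol makes -17.1 kcal/mol, 0.1 kcal/mol away from the computed -17.2 kcal/mol, inside the class's margin of 1.5 kcal/mol; on this step the class's rule is the closer of the two.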